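Student: When someone quotes the barrier for this cycloaddition, which number do they mean?

Tutor: Let us look at the molecules before any number. The diene `[CH2:7]=[CH:4][CH:2]=[CH2:3]` carries only hydrogens on its four carbons, with C7 and C3 as the methylene ends. In the alkene `CC(=O)/[CH:1]=[CH:6]/C(F)(F)F`, C1 bears an acetyl group and C6 bears a trifluoromethyl group, and the two groups stand trans across the double bond. C7-C1 forms and C3-C6 forms, so a cyclohexene ring closes, giving `CC(=O)[C@H]1CC=CC[C@@H]1C(F)(F)F`. At the saddle point the reacting atoms make a ring of six, in the endo shape, with the acetyl carbonyl group s-cis to the C1-C6 double bond.

A forecaster who saw only these structures reasoned that both groups on the alkene pull electrons away from it. It reasoned that this should improve the orbital match with the diene and make the climb easier than for a plain alkene. The forecaster thought that the trifluoromethyl group would get in the way of the bond to C6, and it guessed a moderate barrier. For the reaction energy it expected a clearly negative value, since two pi bonds would be traded for two sigma bonds in a relaxed ring.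

Now a convention is needed: what follows is electronic energy at ωB97M-V/def2-TZVP on geometries from B3LYP-D3(BJ)/def2-SVP in the gas phase wherever nothing else is named, with each barrier counted from the separated molecules. For the climb, the calculation finds a barrier in electronic energy above the separated molecules at ωB97M-V/def2-TZVP//B3LYP-D3(BJ)/def2-SVP in the gas phase that comes to 13.4 kcal/mol. On that height, the blind forecast of 21.0 kcal/mol for the barrier in electronic energy above the separated molecules at ωB97M-V/def2-TZVP//B3LYP-D3(BJ)/def2-SVP in the gas phase lies 7.6 kcal/mol over the calculated value. Across the whole step there is a reaction energy of -49.8 kcal/mol in electronic energy between the separate, relaxed molecules of the two sides at ωB97M-V/def2-TZVP//B3LYP-D3(BJ)/def2-SVP in the gas phase. The blind forecast of -40.0 kcal/mol for the reaction energy in electronic energy between the separate, relaxed molecules of the two sides at ωB97M-V/def2-TZVP//B3LYP-D3(BJ)/def2-SVP in the gas phase lies 9.8 kcal/mol over the calculated value.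

The same saddle point has other correct numbers. Take the starting point of the count. The two partners also form a complex, and from there one obtains a barrier in electronic energy above the complex of the two partners at ωB97M-V/def2-TZVP//B3LYP-D3(BJ)/def2-SVP in the gas phase that comes to 15.7 kcal/mol. At the level of the geometries, counted from the complex of the two partners the barrier in electronic energy at B3LYP-D3(BJ)/def2-SVP in the gas phase is 4.4 kcal/mol higher than counted from the separated molecules. One caution: in a basis of this size each partner borrows the other's basis functions once the two are close, which lowers the complex and the transition state by a few kcal/mol against the separated molecules (basis-set superposition).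

Then take the level of theory, keeping the structures as they are: on the geometries optimised at B3LYP-D3(BJ)/def2-SVP, the saddle point's and those of the minima on both sides, the barrier in electronic energy above the separated molecules in the gas phase comes to 6.4 kcal/mol at B3LYP-D3(BJ)/def2-SVP, 17.1 kcal/mol at B3LYP/6-31G(d), 13.1 kcal/mol at ωB97X-D/6-311+G(d,p) and 13.4 kcal/mol at ωB97M-V/def2-TZVP. Against the geometry's own level, in electronic energy in the gas phase, the change from B3LYP-D3(BJ)/def2-SVP to B3LYP/6-31G(d)//B3LYP-D3(BJ)/def2-SVP raises the barrier, counted from the separated molecules, by 10.7 kcal/mol. Likewise, in electronic energy in the gas phase, the change from B3LYP-D3(BJ)/def2-SVP to ωB97X-D/6-311+G(d,p)//B3LYP-D3(BJ)/def2-SVP raises the barrier, counted from the separated molecules, by 6.7 kcal/mol.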